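Question: how does the transfer of two hydrogens in `O[CH2:5][NH2:4].C[C:7](C)=[CH2:1]>>[H]/[N:4]=[CH:5]/O.C[CH:7](C)[CH3:1]` run, how high is its barrier, and how far off was a forecast made from the structures alone?

The forecaster could see the drawn structures, the bonds that change, and the method and medium of the calculation. It could see no energy, no length and no bond order. To name the molecules: partner A is `[NH2:4][CH2:5]O`, which bears H5, N4, C5 and H4, and partner B is `[CH2:1]=[C:7](C)C`, which bears C1 and C7. The drawn structures fix the bookkeeping. C5-H5 breaks and N4-H4 breaks, so partner A hands over two hydrogens. H5-C7 forms at the carbon that carries two methyl groups, and H4-C1 forms at the methylene end. C5-N4 rises to a double bond, and C7-C1 drops to a single bond. The six atoms H5, C5, N4, H4, C1 and C7 make up the ring of the transition state.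

The forecaster reasoned that H5 would travel with the character of a hydride and H4 with that of a proton. It reasoned that C7 should tolerate positive charge best because of its two methyl groups, and that C1 should take the hydrogen from nitrogen. The forecaster expected the methyl groups to ease the climb somewhat. It argued that the barrier should stay high all the same, since two bonds to hydrogen would have to break in the same step against the return from one new carbon-nitrogen double bond. The forecaster judged that saturating the alkene would roughly pay for the removal of hydrogen from partner A, and that the saddle point should therefore lie in the middle of the path. It also expected both bonds of H4 to be stretched partway, and it guessed a length for each of them.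

Now the calculation, geometry before energy. At the saddle point it gives 1.36 Å for H5-C7 and 1.43 Å for H4-C1 and 1.34 Å for C5-H5 and 1.26 Å for N4-H4 at the transition state. The motion across the top belongs to a single imaginary frequency of 1707i cm-1. How far has each bond changed? For what comes next, the charges are IAO charges and the bond orders are of Wiberg's kind, in the IAO basis, at B3LYP-D3(BJ)/def2-SVP. On the side of partner A, the bond order of C5-H5 at the transition state, 0.48, and that of N4-H4, 0.51, are about the same. On the side of partner B, the bond order of H5-C7 at the transition state, 0.44, and that of H4-C1, 0.42, are about the same. Over the whole ring, the four forming and breaking bonds have made 46% of their change in bond order on average at the transition state, and the calculation gives a synchronicity of 0.97 at the transition state. As for the course of the reaction, the path runs in one stage. The two skeleton bonds show C5-N4 with a bond order of 1.32 at the transition state and C7-C1 with a bond order of 1.31. On the flow of electrons between the molecules, partner A has given up 0.12 e of charge at the transition state.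

The energies need a convention: barriers are counted from the complex of the two partners; unless something else is named they are given in electronic energy, in the gas phase, at ωB97M-V/def2-TZVP//B3LYP-D3(BJ)/def2-SVP. The calculation gives a barrier of 47.1 kcal/mol in electronic energy above the complex of the two partners at ωB97M-V/def2-TZVP//B3LYP-D3(BJ)/def2-SVP in the gas phase. Across the step it gives a reaction energy of -14.1 kcal/mol in electronic energy between the minima at the two ends of the path at ωB97M-V/def2-TZVP//B3LYP-D3(BJ)/def2-SVP in the gas phase. At this level the step is more downhill than the rough balance that the forecaster expected. Where does the cost of the climb sit? Counted from another starting point, the 46.0 kcal/mol of electronic energy to distort partner A, the 18.4 kcal/mol of electronic energy to distort partner B and the electronic interaction energy of -32.6 kcal/mol between them add up to the barrier of 31.8 kcal/mol in electronic energy above the separated molecules at B3LYP-D3(BJ)/def2-SVP in the gas phase.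

The verdicts come guess by guess. On the bond that H4 leaves: the blind forecast of 1.30 Å for N4-H4 at the transition state came out 0.04 Å too long, which counts as a hit. On the bond that H4 makes: the forecast of 1.40 Å for H4-C1 came out 0.03 Å too short, which counts as a hit. On the place of the saddle point along the path: the blind forecast that the transition state would be central holds: the saddle point is central. On the height of the climb: the blind forecast of 38.0 kcal/mol for the barrier in electronic energy above the complex of the two partners at ωB97M-V/def2-TZVP//B3LYP-D3(BJ)/def2-SVP in the gas phase came out 9.1 kcal/mol too low.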